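The reaction as drawn is `CC(C)(C)OC(=O)[C@H:9]([C:5]#[CH:4])[O:7][S:2]C>>CC(C)(C)OC(=O)[CH:9]=[C:5]=[CH:4][S@@:2](C)=[O:7]`. C4-S2 forms, a new bond between carbon and sulfur. C9-O7 breaks. The step drawn here, read from left to right, is a [2,3]-sigmatropic rearrangement of a propargylic sulfenate to an allenyl sulfoxide.

In the reactant, C9 is a stereocentre with four different substituents: a hydrogen, the carbonyl carbon of a tert-butyl ester, the alkyne carbon C5, and the oxygen O7. The alkyne is terminal: C5 is triply bonded to C4, and C4 bears one hydrogen. O7 has single bonds to C9 and to S2, and S2 carries a methyl group as its only other substituent. C4 and S2 share no bond as drawn; they stand at the two ends of the chain C4, C5, C9, O7, S2. At the saddle point the reacting atoms form a ring of five atoms, and the ester's carbonyl group is s-trans to the forming C5-C9 double bond.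

Besides the new bond C4-S2 and the lost bond C9-O7, three bonds change their order. C5-C9 rises to a double bond, O7-S2 rises to a double bond, and C4-C5 goes from a triple to a double bond. The ester group and the methyl group on sulfur hold no changing bond.

The product is an allene running from C9 through C5 to C4. C9 bears the ester group and one hydrogen and is no longer a stereocentre. C4 bears one hydrogen and the sulfur, and S2, with its methyl group and its oxygen O7, is drawn as a stereocentre.

The geometries come from B3LYP-D3(BJ)/def2-SVP; the barriers, electronic energies in the gas phase, count from the reactant at its lowest located minimum. This step's barrier is 19.2 kcal/mol at B3LYP-D3(BJ)/def2-SVP and 13.6 kcal/mol at B3LYP-D3(BJ)/def2-TZVP: it moves by -5.6 kcal/mol. Over 65 steps of the class, computed alike, that change has a median of -5.2 kcal/mol; its middle eight tenths run from -6.0 kcal/mol to -4.3 kcal/mol: this step lies inside that span. The barrier at B3LYP-D3(BJ)/def2-SVP with the class's median added came within 0.9 kcal/mol of the barrier at B3LYP-D3(BJ)/def2-TZVP in eight of ten or more of these steps: allow for as much on a next step of the class. On this step itself 19.2 kcal/mol with the median added gives 14.0 kcal/mol, 0.4 kcal/mol from the 13.6 kcal/mol at B3LYP-D3(BJ)/def2-TZVP: within that allowance; with nothing added the two barriers lie 5.6 kcal/mol apart; this step is one of the 65 steps counted.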